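`C/[N+:7]([CH2-:4])=[CH:8]\C#N.C[C:2](C#N)=[CH2:5]`

Where do you look for C8-C2 and C4-C5, the two bonds that have to be made, and for whatever has to be broken? Here, in the step as drawn: `C/[N+:7]([CH2-:4])=[CH:8]\C#N.C[C:2](C#N)=[CH2:5]>>C[N:7]1[CH2:4][CH2:5][C@@:2](C)(C#N)[C@H:8]1C#N`. The step drawn here, read from left to right, is a 1,3-dipolar cycloaddition of an azomethine ylide to an alkene.

What stands on the left? Two molecules. In the ylide, N7 carries the positive charge and a methyl group. C4 is a methylene end with the negative charge, bonded to N7. A double bond joins N7 to C8, and C8 bears one hydrogen and a cyano group. In the alkene, a double bond joins C2 to C5: C5 is a methylene end, and C2 bears a methyl group and a cyano group.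

And on the right? One neutral molecule, built on a saturated five-membered ring of one nitrogen and four carbons. Going round it, you meet N7, C4, C5, C2 and C8, and C8 is bonded back to N7. Is any atom lost? No atom leaves either partner. C2-C5 drops to a single bond, and a single bond now joins N7 to C8. The cyano groups sit on the neighbouring ring atoms C2 and C8, and the product is drawn with a defined stereocentre at each of them.

Reaction energies are differences between the separate, relaxed molecules of the two sides; only the level of the energy changes: the geometries are those of B3LYP-D3(BJ)/def2-SVP; the energies are electronic, in the gas phase. From B3LYP/def2-SVP to B3LYP-D3(BJ)/def2-SVP this step's reaction energy goes from -43.8 kcal/mol to -52.5 kcal/mol, a shift of -8.7 kcal/mol. For this class (449 counted steps), the median shift is -8.0 kcal/mol, with eight of ten between -9.3 kcal/mol and -6.5 kcal/mol; among those counted, this step lies inside that span. Given a further step of the class, the reaction energy at B3LYP-D3(BJ)/def2-SVP is estimated as the one at B3LYP/def2-SVP less 8.0 kcal/mol, usually to within 1.5 kcal/mol, that span's farthest reach from its median; the margin is on the shift between the two levels alone, not on how accurate either level is. On this step: -43.8 kcal/mol less 8.0 kcal/mol gives -51.8 kcal/mol; the calculation at B3LYP-D3(BJ)/def2-SVP has -52.5 kcal/mol; the difference, 0.7 kcal/mol, is inside the margin.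

How often such an estimate holds was counted on some computed cases of the class; for further cases it may hold less often.

With the geometries unchanged, a better level, ωB97M-V/def2-TZVP, gives this step a reaction energy of -60.9 kcal/mol.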